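Question: which bonds change in the step `C[N:6]=[C:5]=Nc1ccc(C#N)cc1.C[C:7](=[O:4])[OH:9]>>C[NH:6]/[C:5](=N/c1ccc(C#N)cc1)[O:4][C:7](C)=[O:9]`, and what barrier does the calculation give for it?

Two bonds have to be made, N6-H9 and C5-O4, and one has to be broken, O9-H9. As drawn, from left to right, this step is an addition of a carboxylic acid to a carbodiimide over a ring of six, giving the O-acylisourea. The carbodiimide `C[N:6]=[C:5]=Nc1ccc(C#N)cc1` has its central carbon, C5, doubly bonded to two nitrogens. One of them is N6, which carries a methyl group; the other, unlabelled, carries a phenyl ring with a cyano group in the para position. The carboxylic acid `C[C:7](=[O:4])[OH:9]` is acetic acid: C7 carries a methyl group, the doubly bonded O4 and the hydroxyl oxygen O9, and O9 carries H9. Neither molecule has a formal charge as drawn. The atoms that take up the new bonds are neighbours in the carbodiimide, where C5 and N6 are bonded to each other, and they are joined through C7 and O9 in the acid, where O4 and H9 are the two ends. Besides the bonds named above, N6-C5 drops to a single bond, O4-C7 drops to a single bond, and C7-O9 rises to a double bond. The product `C[NH:6]/[C:5](=N/c1ccc(C#N)cc1)[O:4][C:7](C)=[O:9]` is new in two places: N6 now bears the former H9 beside its methyl group, and C5 now bears O4, which links it to the acetyl carbon C7, with O9 as the carbonyl oxygen.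

The geometries come from B3LYP-D3(BJ)/def2-SVP; the barriers, electronic energies in the gas phase, count from the separated molecules. Between M06-2X/def2-TZVP and ωB97M-V/def2-TZVP this step's barrier moves by -1.2 kcal/mol: from 10.6 kcal/mol to 9.4 kcal/mol. Eight of ten of the 53 steps of its class computed alike show a move between -1.7 kcal/mol and -1.0 kcal/mol, with a median of -1.3 kcal/mol: this step lies inside that span. For a next step of this class computed alike, add the class's median to its barrier at M06-2X/def2-TZVP and allow 0.4 kcal/mol either way for the barrier at ωB97M-V/def2-TZVP: it held in eight of ten or more of these steps. Left as they are, this step's two barriers are 1.2 kcal/mol apart; counting the median in, the sum is 9.3 kcal/mol, the distance 0.1 kcal/mol: within the allowance. This step is one of the 53 steps counted.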